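Fluoro member: `C1CC1[N+:7](=[CH2:9])[O-:5].FC[C:4]#[CH:1]>>FC[C:4]1=[CH:1][CH2:9][N:7](C2CC2)[O:5]1`. Trifluoromethyl member: `C1CC1[N+:7](=[CH2:9])[O-:5].FC(F)(F)C[C:4]#[CH:1]>>FC(F)(F)C[C:4]1=[CH:1][CH2:9][N:7](C2CC2)[O:5]1`.

One class holds both reactions shown: taken from left to right as drawn, either one is a 1,3-dipolar cycloaddition of a nitrone to an alkyne.

Same nitrone in both reactions: a cyclopropyl group on N7, N7 doubly bonded to the methylene carbon C9 and singly bonded to O5, with a positive formal charge on N7 and a negative one on O5. On the left-hand side of each reaction, that nitrone stands next to a separate terminal alkyne. C1 is the end carbon, still carrying its hydrogen, and C4 is the inner alkyne carbon, carrying a methylene carbon. The right-hand side is one molecule with a five-membered ring made of O5, N7, C9, C1 and C4, and the formal charges are gone. Two bonds are new in both members: C9-C1 and O5-C4. C9-N7 drops to a single bond and C1-C4 drops to a double bond, and no bond between two atoms is lost altogether. The one changed group: a fluorine atom in the fluoro member, a trifluoromethyl group in the trifluoromethyl member. On both sides of each reaction it stands on the methylene carbon attached to C4, so that carbon lies between the group and the atoms whose bonds change.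

Lower means more negative or less positive, and a lower member is named only where the two differ by more than 1.0 kcal/mol; either member's reaction energy is a difference between the separate, relaxed molecules of the two sides: right-hand side less left-hand side; the structures of reactants and products were optimised once, at B3LYP-D3(BJ)/def2-SVP, and both levels use them; neither the kind of energy nor the medium changes: each number is an electronic reaction energy in the gas phase. Taken at B3LYP/def2-SVP, the reaction energy is -47.7 kcal/mol in the fluoro member's case and -46.5 kcal/mol in the trifluoromethyl member's: the fluoro member is lower in reaction energy by 1.2 kcal/mol. The fluoro member has a reaction energy of -52.6 kcal/mol at B3LYP-D3(BJ)/def2-SVP, the trifluoromethyl member one of -52.2 kcal/mol: too close to call, the difference being 0.4 kcal/mol. The difference, the trifluoromethyl member's reaction energy less the fluoro member's, is itself a reaction energy: that of a formal exchange, the trifluoromethyl member's reaction run forwards and the fluoro member's run backwards. The step from B3LYP/def2-SVP to B3LYP-D3(BJ)/def2-SVP changes the reaction energy of the fluoro member by -4.9 kcal/mol and that of the trifluoromethyl member by -5.7 kcal/mol; with its sign, the difference is +1.2 kcal/mol before and +0.4 kcal/mol after the change, 0.8 kcal/mol apart. The count for this class covers 301 pairs built from 307 reactions: signs aside, the median is 6.6 kcal/mol for a reaction energy's shift and 0.6 kcal/mol for a difference's change, and 1.3 kcal/mol bounds the change in eight pairs out of ten; of 211 pairs with a lower member at B3LYP/def2-SVP, that member is still the lower at B3LYP-D3(BJ)/def2-SVP in 178, the other one in none, and the call is too close in 33; this pair was itself counted. If a further pair from the class is to be judged, the difference at B3LYP/def2-SVP is kept as the estimate at B3LYP-D3(BJ)/def2-SVP, with 1.3 kcal/mol either way covering eight cases out of ten; the lower member stays the lower in 178 of 211 pairs that can be ranked; the 0.6 kcal/mol of a difference compares with 6.6 kcal/mol for a reaction energy on its own: at least double; what is measured is the change of level, not the error of either level. This pair: a change of 0.8 kcal/mol in the difference, within the 1.3 kcal/mol that covers eight pairs in ten; the ranking that can be given at B3LYP/def2-SVP, with the fluoro member lower, is too close to call at B3LYP-D3(BJ)/def2-SVP.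

How often such an estimate holds was counted on some computed cases of the class; for further cases it may hold less often.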